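`c1(C#N)c[c:11]([c:6](-[c:1]2[c:10](nc3ncnn3[c:3]2[N:8]2[CH2:7]CCCC[CH2:5]2)[Cl:2])[cH:9]c1)[F:4]`

How high is the barrier to turning the bond C1-C6 in this molecule? The case is `c1(C#N)c[c:11]([c:6](-[c:1]2[c:10](nc3ncnn3[c:3]2[N:8]2[CH2:7]CCCC[CH2:5]2)[Cl:2])[cH:9]c1)[F:4]`. OrbMol v2 (a neural network potential) yielded both energies and geometries. The drawing joins a benzene ring to a pyrimidine ring that is fused to a triazole ring. C6 belongs to the benzene ring and lies between C9 and C11, and a cyano group sits opposite C6 on that ring. C1 belongs to the pyrimidine ring and lies between C3 and C10. N8 is bonded to C3 and closes a saturated azepane ring, with H7 on the ring carbon at one side of N8 and C5 as the ring carbon at the other. No bond forms or breaks: this is the passage of two linked aromatic rings through a common plane. Next to the axis, C11 bears a fluorine, C9 bears a hydrogen, C10 bears a chlorine and C3 bears a nitrogen substituent. The drawing gives these connections and leaves the shape in space open, and several questions follow from it. Which atoms must pass each other as the rings swing round? Going through the plane brings C10 past C9 and C3 past C11. How far do the rings swing toward alignment? At the top of the barrier the twist of one ring against the other comes to 18°; it is about 65° in the starting form and about 65° in the final form. The torsion C10-C1-C6-C11 measures 173° at the top of the barrier. How near do the passing atoms come? At the top of the barrier, where C10 meets C9, Cl2···H9 is down to 2.44 Å. Where C3 passes C11, the nearest approach is H7···F4 at 2.14 Å. Do the axis bond and the angle beside it give way? C1-C6 runs from 1.48 Å in the starting form to 1.49 Å at the top of the barrier and to 1.48 Å in the final form. The angle C3-C1-C6 reads 126° at the top of the barrier, against 120° in the starting form and 120° in the final form. Does the azepane ring stay still while the rings pass? C3-N8 turns as well on the way. The potential approximates ωB97M-V with def2-TZVPD. What does the passage cost, and where does it end? Values are gas-phase electronic energy, counted from the starting minimum. The path runs over a 25.8 kcal/mol barrier. The path was followed from a single initial conformer. The same path presents a barrier of 24.2 kcal/mol for the way back. Counted from the start, the final form is 1.6 kcal/mol higher. The drawing also allows a second route through the plane, with the partners exchanged. The passage with C10 facing C11 was not computed.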